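`COc1cc[c:3]([F:6])[c:2](-[c:7]2[cH:4]cc3c([c:10]2[F:9])CC[C@H]3Oc2cccc([C@H](C3CC3)[C@H](C)C(=O)O)c2)[cH:8]1`

The part that moves is the single bond C2-C7, which joins a benzene ring bearing a methoxy group to a benzene ring fused to a further carbon ring. `COc1cc[c:3]([F:6])[c:2](-[c:7]2[cH:4]cc3c([c:10]2[F:9])CC[C@H]3Oc2cccc([C@H](C3CC3)[C@H](C)C(=O)O)c2)[cH:8]1` The step is the passage of two joined aromatic rings through one plane. Look at what rides along with that motion. From the fused ring, an ether oxygen leads to another benzene ring, and that ring carries a chain with a cyclopropyl group, a methyl group and a carboxylic acid. The source of the geometries and energies is a neural network potential named OrbMol v2. Which atoms flank the moving bond? Next to the axis, C8 bears a hydrogen, C3 bears a fluorine, C4 bears a hydrogen and C10 bears a fluorine.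

The forecaster reasoned that the flat crossing named here was the kinder of the planar arrangements, with each fluorine facing a hydrogen and no fluorine meeting the other. It judged each of these contacts costlier than the hydrogen-to-hydrogen contact in plain biphenyl, yet it took fluorine to be small and its slightly positive hydrogen partner to offer a little electrostatic comfort. It also counted on conjugation across the bond to recover some energy in the flat form, and on the rings to splay outward by opening the angles at C2 and C7. The methylene of the fused ring, it thought, pressed the fluorine on C10 toward the moving bond and added some strain on that side. It dismissed the methoxy group as a remote electronic influence and the ether chain as too far away to interfere. It therefore settled on a barrier clearly above that of biphenyl and a starting twist a little wider than biphenyl's.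

Now turn to the calculation. Who meets whom on the way through? At the transition state C3 faces C4 and C8 faces C10. How far do the rings swing? The angle between the two ring planes is about 50° before the turn, 0° at the transition state and about 50° after the turn. The dihedral angle C3-C2-C7-C10 is 180° in the transition state. What happens to the moving bond itself? At the saddle point C2-C7 reads 1.50 Å; it is 1.48 Å before the turn and 1.48 Å after the turn. And the angle at C2? At the saddle point the angle C3-C2-C7 comes to 124°; it is 121° before the turn and 121° after the turn. Where do the atoms come together? On the edge where C3 faces C4, the closest contact at the transition state is F6···H4 at 1.97 Å. At the transition state, where C8 meets C10, H8···F9 is down to 1.95 Å. The potential approximates ωB97M-V with def2-TZVPD. With the geometry in hand, you can follow the energy along the path. Barriers start from the starting form, in gas-phase electronic energy. The path opens with a climb of 5.9 kcal/mol to the saddle point. The path was followed from one starting conformer. How do the two ends compare? End minus start comes to 0.2 kcal/mol, and the two count as level. Only this passage was computed, not the one that brings C3 past C10. Now set the forecast beside these results. On the barrier the forecaster offered 3.8 kcal/mol, which is 2.1 kcal/mol too low. On the twist at the start the forecaster offered 53°, which is about 3° too wide.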